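Notes to self on the cycloaddition `CC[C:8]#[N+:3][O-:2].O=C/[CH:6]=[CH:4]/C(F)(F)F>>CC[C:8]1=[N:3][O:2][C@H:6](C=O)[C@H:4]1C(F)(F)F`.

Start with what sits where. In `CC[C:8]#[N+:3][O-:2]` the carbon C8 carries an ethyl group and is triply bonded to N3, which bears the formal positive charge; O2 on the other side of N3 bears the negative one. In `O=C/[CH:6]=[CH:4]/C(F)(F)F` the alkene carbons are C6 and C4. C6 carries the aldehyde group, C4 carries the trifluoromethyl group, and the two groups are trans across the double bond. The product `CC[C:8]1=[N:3][O:2][C@H:6](C=O)[C@H:4]1C(F)(F)F` is a ring of five atoms: C8, N3, O2, C6, C4.

Bookkeeping from the drawings. C8-C4 forms and O2-C6 forms. C8-N3 drops to a double bond, and C4-C6 drops to a single bond. So the ethyl-bearing carbon ends up next to the carbon with the trifluoromethyl group, and the oxygen ends up on the carbon with the aldehyde group. At the transition state the reacting atoms form a ring of five atoms, and the aldehyde's carbonyl group is s-cis to the reacting C4-C6 double bond.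

Questions to carry along the path. How many stages does it have? Where on it does the transition state lie? How high is the barrier? And how long are the two new bonds at each stop?

On the stages, the path runs in one stage.

Two conventions to fix. For the energies, what follows is electronic energy at B3LYP-D3(BJ)/def2-SVP in the gas phase wherever nothing else is named, with each barrier counted from the complex of the two partners. For the bonding measure, the bond orders are of Wiberg's kind, in the IAO basis.

Now the reactant end, where the things to look at are the two gaps across which the ring has to close, carbon to carbon on one side and oxygen to carbon on the other. 2% into the stretch of the path in which the bonds change, the electronic energy at B3LYP-D3(BJ)/def2-SVP in the gas phase stands at 5.5 kcal/mol above the complex of the two partners; C8-C4 is 2.58 Å long (bond order 0.07), O2-C6 is 2.59 Å long (0.06).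

Next question is the location of the top. In the calculation the transition state lies at 36% of the stretch of the path in which the bonds change, and judged by how far the bond changes have come, the transition state is early.

Height of that top: the path's own level gives a barrier of 10.8 kcal/mol in electronic energy above the complex of the two partners at B3LYP-D3(BJ)/def2-SVP in the gas phase. A single-point energy on the same geometries yields a barrier of 14.2 kcal/mol in electronic energy above the complex of the two partners at ωB97M-V/def2-TZVP//B3LYP-D3(BJ)/def2-SVP in the gas phase.

For each new bond there is also a marker of its progress. By the computed bond orders, C8-C4 is half changed at 46% of the stretch of the path in which the bonds change, and O2-C6 is half changed at 61% of that stretch.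

Last stop is on the product side of the top. Same two distances to check, plus their bond orders, plus where the energy stands relative to the complex. 49% into the stretch of the path in which the bonds change, the electronic energy at B3LYP-D3(BJ)/def2-SVP in the gas phase stands at 8.6 kcal/mol above the complex of the two partners; C8-C4 is 1.99 Å long (bond order 0.53), O2-C6 is 2.19 Å long (0.34).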